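`CC(=O)[C:2]#[N+:7][N-:6]C.FC(F)(F)[C:9]#[CH:3]`

Look at the two structures with me, the way the forecaster did, with nothing but the drawing in hand. The forecaster thought at once of a ring closure in a single event, with the two ends of the three-atom unit C2, N7, N6 expected to reach across the triple bond of the other molecule. No bond has to break outright, and the forecaster reasoned that the step should therefore release a great deal of energy. From that it inferred that the transition state should come early, with both new bonds expected to be still long.

What did it think about the two new bonds themselves? The forecaster pictured the acetyl group as pulling density away from C2, so that N6 would be the nucleophilic end. It reasoned that the trifluoromethyl group would make C9 the electrophilic carbon of the alkyne, which should pair N6 with C9 and C2 with C3, though that premise is probably mistaken, as the group normally makes the terminal carbon, C3, the electrophilic one. The forecaster argued that the orbital on the carbon end should be the larger and better directed one, so the carbon-carbon contact was expected to be the shorter of the two at the transition state.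

And the barrier? The forecaster judged both molecules to be short of electrons, which should weaken the donation toward the alkyne. It reasoned that the high energy of the three-atom unit and an acceptor orbital pushed down by the trifluoromethyl group would compensate. It also assumed that an alkyne would pay a small price for bending at such a transition state, and it guessed a barrier on that footing.

Now to the calculation. You need names for the two molecules: partner A is `C[N-:6][N+:7]#[C:2]C(C)=O`, which bears C2, N6 and N7, and partner B is `[CH:3]#[C:9]C(F)(F)F`, which bears C3 and C9. The product is `CC(=O)[c:2]1[cH:3][c:9](C(F)(F)F)[n:6](C)[n:7]1`, a ring of five atoms as drawn, in which C2-C3 and N6-C9 are the new bonds. The path runs in one stage.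

Where do the two contacts stand at the saddle point? Take the carbon-carbon one to begin with: the optimised structure has C2-C3 at 2.31 Å at the transition state. The forecast of 2.22 Å for C2-C3 is 0.09 Å shorter than the calculated value and counts as a hit. For the other contact the same geometry shows N6-C9 at 2.51 Å. On this nitrogen-carbon distance, the forecast of 2.40 Å for N6-C9 is 0.11 Å shorter than the calculated value and counts as a hit.

How far have the bonds come by then? You need a convention here: charges are IAO charges and bond orders are Wiberg bond orders in the IAO basis, at B3LYP-D3(BJ)/def2-SVP. On that footing, C2-C3 has covered 14% of the way to its product bond order at the transition state, and N6-C9 has covered 10% of the way to its product bond order. The triple bond of partner B still shows a C3-C9 bond order of 2.68. As for the place of the saddle point on the path, the blind forecast that the transition state would be early holds: this is an early transition state.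

What does it cost to get there? A word on the bookkeeping: barriers are counted from the separated molecules; unless something else is named they are given in electronic energy, in the gas phase, at ωB97M-V/def2-TZVP//B3LYP-D3(BJ)/def2-SVP. Split the climb into its parts and you find that the 10.7 kcal/mol of electronic energy to distort partner A, the 2.4 kcal/mol of electronic energy to distort partner B and the electronic interaction energy of -15.2 kcal/mol between them add up to the barrier of -2.1 kcal/mol in electronic energy above the separated molecules at B3LYP-D3(BJ)/def2-SVP in the gas phase. Between the two partners, the electronic distortion energy of partner B at B3LYP-D3(BJ)/def2-SVP in the gas phase, 2.4 kcal/mol, is smaller than that of partner A, 10.7 kcal/mol. The frontier orbitals can be set side by side as well: the gap from the HOMO of partner B to the LUMO of partner A at B3LYP-D3(BJ)/def2-SVP, 7.3 eV, is larger than the gap from the HOMO of partner A to the LUMO of partner B at B3LYP-D3(BJ)/def2-SVP, 6.2 eV. The far side of the path is given by a reaction energy of -121.0 kcal/mol in electronic energy between the separate, relaxed molecules of the two sides at ωB97M-V/def2-TZVP//B3LYP-D3(BJ)/def2-SVP in the gas phase.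

How high, then, is the barrier itself? The single-point energy on that saddle point yields a barrier in electronic energy above the separated molecules at ωB97M-V/def2-TZVP//B3LYP-D3(BJ)/def2-SVP in the gas phase that comes to 2.8 kcal/mol. Set against that number, the blind forecast of 12.0 kcal/mol for the barrier in electronic energy above the separated molecules at ωB97M-V/def2-TZVP//B3LYP-D3(BJ)/def2-SVP in the gas phase lies 9.2 kcal/mol over the calculated value.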